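`C[O:3][C:4](N)(N)[CH:1](C)[OH:5]`

I begin with the ring. Four atoms carry all the change: C1, O3, C4 and O5, and they form a ring of four atoms at the transition state. Let me place them in the reactant, `C[O:3][C:4](N)(N)[CH:1](C)[OH:5]`. C4 bears two amino groups and the methoxy oxygen O3. Its neighbour C1 bears a methyl group, a hydrogen and the hydroxyl oxygen O5. C1 and C4 are bonded to each other and stay bonded.

Now the product, `C[O:3][CH:1](C)[C:4](N)(N)[OH:5]`. The methoxy oxygen O3 sits on C1. The hydroxyl oxygen O5 sits on C4. So the two oxygens have swapped carbons. I list the bonds. C4-O3 breaks. C1-O5 breaks. C1-O3 forms. C4-O5 forms. Two bonds break and two bonds form, all across one carbon-carbon link.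

What do I want to know? Do the four bonds change as one, or is there a sequence? Where on the path does the transition state lie? How high is the barrier?

I fix my terms, then I walk. For the bonds: by bond order is meant the Wiberg bond order in the IAO basis, by charge the IAO charge. For the energies: unless something else is named, an energy here is an electronic energy at B3LYP-D3(BJ)/def2-SVP in the gas phase, and a barrier is counted from the minimum at the reactant end of the path.

I take the sequence question now, starting with the two bonds that break. In the calculation, along the path C1-O5 lags behind C4-O3. The methoxy oxygen has two bonds on my list, one to each carbon, and here along the path C4-O3 changes before C1-O3.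

Now I step onto the path. I want a point in the middle of the stretch. What I look at there is the methoxy oxygen between its two carbons, and the hold of the hydroxyl oxygen on C1. The computed path shows that 49% into the stretch of the path in which the bonds change, the electronic energy at B3LYP-D3(BJ)/def2-SVP in the gas phase stands at 62.4 kcal/mol above the minimum at the reactant end of the path; C4-O5 is 2.20 Å long (bond order 0.08), C1-O3 is 2.12 Å long (0.17), C4-O3 is 2.28 Å long (0.17), C1-O5 is 1.68 Å long (0.70).

Where is the top? I am told that the transition state lies at 59% of the stretch of the path in which the bonds change. As for its character, judged by how far the bond changes have come, the transition state is central.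

How high is that top? The path's own level yields a barrier in electronic energy above the minimum at the reactant end of the path at B3LYP-D3(BJ)/def2-SVP in the gas phase that comes to 69.0 kcal/mol. A single-point energy on the same geometries yields a barrier in electronic energy above the minimum at the reactant end of the path at ωB97M-V/def2-TZVP//B3LYP-D3(BJ)/def2-SVP in the gas phase that comes to 72.4 kcal/mol.

One thing remains. I go to the product end of the stretch. There I look at the hydroxyl oxygen and its new partner C4, and at the methoxy oxygen on C1. How do the four distances stand, and what energy is left above the start? At that end, 98% into the stretch of the path in which the bonds change, the electronic energy at B3LYP-D3(BJ)/def2-SVP in the gas phase stands at 18.7 kcal/mol above the minimum at the reactant end of the path; C4-O5 is 1.62 Å long (bond order 0.76), C1-O3 is 1.41 Å long (0.94), C4-O3 is 2.45 Å long (0.03), C1-O5 is 2.30 Å long (0.03).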